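Question: for `O=[C:5]1[CH2:4][CH:9]=[CH:1][C@H:3](C2CCC2)[O:7]1>>O=[C:5]=[O:7].C1CC(/[CH:3]=[CH:1]\[CH:9]=[CH2:4])C1`, which bonds change between which atoms, and what does the barrier of this step come to?

A cyclobutyl group sits on C3 of `O=[C:5]1[CH2:4][CH:9]=[CH:1][C@H:3](C2CCC2)[O:7]1`, and C3 is also bonded to the ring oxygen O7 and the alkene carbon C1. C3 bears one hydrogen and is the stereocentre of the molecule. C5 is a carbonyl carbon, bonded to its exocyclic oxygen, to O7 and to C4, and the ring holds an ester group there. C4 is a methylene carbon between C5 and the alkene carbon C9, and C9 and C1 each bear one hydrogen. The ring runs C5, C4, C9, C1, C3, O7 and has six members: five carbons and one oxygen.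

As drawn, from left to right, this step is a retro-hetero-Diels-Alder loss of carbon dioxide from a 3,6-dihydro-2-pyranone to a diene.

Two bonds of the ring break: C4-C5 and C3-O7. Their loss cuts the ring into two fragments. One fragment holds C5, O7 and the carbonyl oxygen. In it O7-C5 rises to a double bond, and C5 now bears two double bonds to oxygen, in carbon dioxide, `O=[C:5]=[O:7]`. The other fragment holds C4, C9, C1 and C3. In it C4-C9 rises to a double bond, C1-C3 rises to a double bond, and C9-C1 drops to a single bond. The diene `C1CC(/[CH:3]=[CH:1]\[CH:9]=[CH2:4])C1` ends in the methylene carbon C4 at one terminus and in C3 at the other, where the cyclobutyl group and one hydrogen remain and the stereocentre is gone. Its C1-C3 double bond is drawn cis, with the cyclobutyl group and C9 on the same side. No hydrogen changes place.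

Geometries from B3LYP-D3(BJ)/def2-SVP; on them electronic energies in the gas phase, barriers from the reactant at its lowest located minimum.

41.7 kcal/mol at B3LYP-D3(BJ)/def2-SVP, 48.3 kcal/mol at ωB97M-V/def2-TZVP: this step's barrier moves by +6.6 kcal/mol between the two.

The 476 steps of its class computed alike show +5.8 kcal/mol in the median for that change, eight of ten between +4.9 kcal/mol and +7.3 kcal/mol: this step lies inside that span.

In eight of ten or more of these steps the class's median, added to the barrier at B3LYP-D3(BJ)/def2-SVP, gave the barrier at ωB97M-V/def2-TZVP to within 1.5 kcal/mol: on a next step of the class computed alike allow for that much.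

On this step itself 41.7 kcal/mol with the median added gives 47.5 kcal/mol, 0.8 kcal/mol from the 48.3 kcal/mol at ωB97M-V/def2-TZVP: within that allowance.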